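`O=[C:8]([CH:3]=[N+:4]=[N-:2])[CH2:6]CBr`

C6-C3 has to be made, and C6-C8 and C3-N4 have to be broken, in `O=[C:8]([CH:3]=[N+:4]=[N-:2])[CH2:6]CBr>>[N:2]#[N:4].O=[C:8]=[CH:3][CH2:6]CBr`.

As drawn, from left to right, this step is a Wolff rearrangement.

What is the reactant? It is one molecule, the diazo ketone `[N-:2]=[N+:4]=[CH:3][C:8](=O)[CH2:6]CBr`. C8 is its carbonyl carbon, bonded to the oxygen, to C3 and to C6. C3 bears one hydrogen and the diazo group, in which N4 carries the positive formal charge and N2 the negative one. C6 is a methylene carbon that carries a bromomethyl group.

What is new in the products? The organic product `O=[C:8]=[CH:3][CH2:6]CBr` is a ketene: C8-C3 rises to a double bond, C8 bears the oxygen and C3 alone, and C3 bears the hydrogen and C6. N4-N2 is the triple bond of dinitrogen, `N#N`.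

Counted from the reactant at its lowest located minimum: electronic energies, gas phase, geometries from B3LYP-D3(BJ)/def2-SVP throughout. Between B3LYP-D3(BJ)/def2-SVP and B3LYP-D3(BJ)/def2-TZVP this step's barrier moves by -5.9 kcal/mol: from 44.7 kcal/mol to 38.8 kcal/mol. Computed alike, 110 steps of its class show a median move of -5.7 kcal/mol; the middle eight tenths reach from -6.2 kcal/mol to -4.9 kcal/mol: this step lies inside that span. The B3LYP-D3(BJ)/def2-TZVP barrier of a next step computed alike is estimated from its B3LYP-D3(BJ)/def2-SVP barrier by adding the class's median, and 0.8 kcal/mol is the allowance: eight of ten or more of the steps counted came within the allowance. Left as they are, this step's two barriers are 5.9 kcal/mol apart; counting the median in, the sum is 39.0 kcal/mol, the distance 0.2 kcal/mol: within the allowance. This step belongs to the 110 steps counted.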